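How high is the barrier for this step, and is there only one right number for it?

Two bonds change in `Oc1c2c(ccc(c2)C(=O)O)[n:2]cc1C(=O)NC1CCCCC1.[CH3:4][Cl:6]>>C1CCCCC1NC(=O)c1c(c2c([n+:2](c1)[CH3:4])ccc(C(O)=O)c2)O.[Cl-:6]`: N2-C4 forms and C4-Cl6 breaks. On the left C4 carries Cl6 and three hydrogens, and N2 is a neutral ring atom of the substrate; on the right C4 is bonded to N2, the ring nitrogen bears a formal positive charge, and Cl6 stands alone as chloride.

The step is a substitution of halide by the ring nitrogen of a pyridine-type ring.

Take one saddle point between these two sides. Which kind of energy is quoted for it? From which zero is that energy counted? How far do the answers differ?

We need a convention before any number: barriers count from the separated molecules, as gas-phase electronic energy, except where stated. The source of energies and structures is a neural network potential named OrbMol v2. For the step as drawn, the computation gives a barrier of 31.4 kcal/mol in electronic energy above the separate molecules. The path was traced from one initial conformer.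

Now the kind of energy. Free energy (298 K, 1 atm, low modes treated after Grimme) in place of electronic energy lifts the barrier measured from the isolated molecules by 12.0 kcal/mol. In that treatment each vibration's entropy lies between that of a harmonic oscillator and that of a free rotor, the softer vibrations closer to the rotor, while zero-point energy and enthalpy stay harmonic. The step then carries a barrier of 43.4 kcal/mol in free energy above the separate molecules.

Now the zero. So far the two molecules have stood apart from each other. They can also be taken as the pair that they form, a minimum of its own on the reactant side, and the barrier can be told from there. With that second zero, the electronic count comes to a barrier of 33.7 kcal/mol in electronic energy above the two partners' complex. The electronic barrier is 2.3 kcal/mol higher from the complex of both partners than from the separate molecules. Turning to free energy with that zero, the answer is a barrier of 36.4 kcal/mol in free energy above the partners' complex. The potential was built to copy ωB97M-V in def2-TZVPD.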